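`COC(=O)[C:6]1=[C:9](c2cc(F)cc(F)c2)[CH2:7][C:2](=[O:3])[CH2:5]1`

Let us stand at the board and read the drawing first. We have a five-membered ring with a double bond between C6 and C9. C6 bears the methyl ester group, and C9 bears a phenyl ring with two fluorine atoms on it. C7 is a methylene group next to C9, C5 is a methylene group next to C6, and both are joined to the carbonyl carbon C2, which holds O3.

We write the step as `COC(=O)[C:6]1=[C:9](c2cc(F)cc(F)c2)[CH2:7][C:2](=[O:3])[CH2:5]1>>COC(=O)[C:6]([C:9](c1cc(F)cc(F)c1)=[CH2:7])=[CH2:5].[C-:2]#[O+:3]`.

The step drawn here, read from left to right, is a cheletropic loss of carbon monoxide from a cyclic ketone to a diene.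

Reading across the arrow, C7-C2 breaks and C5-C2 breaks, so C2 and O3 leave as carbon monoxide. C7-C9 rises to a double bond, C6-C5 rises to a double bond, C2-O3 rises to a triple bond, and C9-C6 drops to a single bond.

The saddle point and the minima on both sides were optimised at B3LYP-D3(BJ)/def2-SVP, and every other level we use is a single point on those geometries. How high does the saddle point stand above the ring at the geometry's own level? What does each of the other levels give for that barrier? And how far does each of them stand from the first number?

What follows is electronic energy at B3LYP-D3(BJ)/def2-SVP in the gas phase wherever nothing else is named, with each barrier counted from the reactant at its lowest located minimum.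

We begin with the climb from the ring to the saddle point, and the calculation gives a barrier of 54.1 kcal/mol in electronic energy above the reactant at its lowest located minimum at B3LYP-D3(BJ)/def2-SVP in the gas phase. The first single point carries a barrier of 54.9 kcal/mol in electronic energy above the reactant at its lowest located minimum at B3LYP/6-31G(d)//B3LYP-D3(BJ)/def2-SVP in the gas phase. The second carries a barrier of 54.9 kcal/mol in electronic energy above the reactant at its lowest located minimum at M06-2X/6-31G(d)//B3LYP-D3(BJ)/def2-SVP in the gas phase. The third assigns the step a barrier of 57.1 kcal/mol in electronic energy above the reactant at its lowest located minimum at PBE0-D3(BJ)/def2-TZVP//B3LYP-D3(BJ)/def2-SVP in the gas phase. For the fourth, we write down a barrier of 54.6 kcal/mol in electronic energy above the reactant at its lowest located minimum at ωB97M-V/def2-TZVP//B3LYP-D3(BJ)/def2-SVP in the gas phase. The final entry in this column is a barrier of 57.6 kcal/mol in electronic energy above the reactant at its lowest located minimum at ωB97X-D/def2-TZVP//B3LYP-D3(BJ)/def2-SVP in the gas phase.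

Now the other end of the step, the diene and carbon monoxide set against the ring. We start this column with a reaction energy in electronic energy between the separate, relaxed molecules of the two sides at B3LYP-D3(BJ)/def2-SVP in the gas phase that comes to 31.7 kcal/mol. The first single point yields a reaction energy in electronic energy between the separate, relaxed molecules of the two sides at B3LYP/6-31G(d)//B3LYP-D3(BJ)/def2-SVP in the gas phase that comes to 28.8 kcal/mol. The second yields a reaction energy in electronic energy between the separate, relaxed molecules of the two sides at M06-2X/6-31G(d)//B3LYP-D3(BJ)/def2-SVP in the gas phase that comes to 29.3 kcal/mol. The third brings a reaction energy in electronic energy between the separate, relaxed molecules of the two sides at PBE0-D3(BJ)/def2-TZVP//B3LYP-D3(BJ)/def2-SVP in the gas phase that comes to 36.2 kcal/mol. The fourth brings a reaction energy in electronic energy between the separate, relaxed molecules of the two sides at ωB97M-V/def2-TZVP//B3LYP-D3(BJ)/def2-SVP in the gas phase that comes to 24.8 kcal/mol. The final entry here is a reaction energy in electronic energy between the separate, relaxed molecules of the two sides at ωB97X-D/def2-TZVP//B3LYP-D3(BJ)/def2-SVP in the gas phase that comes to 28.6 kcal/mol.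

We return to the barrier, on the same geometries, and take the shifts in the order we used above.

Going from B3LYP-D3(BJ)/def2-SVP to B3LYP/6-31G(d)//B3LYP-D3(BJ)/def2-SVP, in electronic energy in the gas phase, moves the barrier, counted from the reactant at its lowest located minimum, by 0.8 kcal/mol, which counts as about the same. Next on the board, going from B3LYP-D3(BJ)/def2-SVP to M06-2X/6-31G(d)//B3LYP-D3(BJ)/def2-SVP, in electronic energy in the gas phase, moves the barrier, counted from the reactant at its lowest located minimum, by 0.8 kcal/mol, which counts as about the same. Then, going from B3LYP-D3(BJ)/def2-SVP to PBE0-D3(BJ)/def2-TZVP//B3LYP-D3(BJ)/def2-SVP, in electronic energy in the gas phase, raises the barrier, counted from the reactant at its lowest located minimum, by 3.0 kcal/mol. For the fourth entry, going from B3LYP-D3(BJ)/def2-SVP to ωB97M-V/def2-TZVP//B3LYP-D3(BJ)/def2-SVP, in electronic energy in the gas phase, moves the barrier, counted from the reactant at its lowest located minimum, by 0.5 kcal/mol, which counts as about the same. And for the final entry, going from B3LYP-D3(BJ)/def2-SVP to ωB97X-D/def2-TZVP//B3LYP-D3(BJ)/def2-SVP, in electronic energy in the gas phase, raises the barrier, counted from the reactant at its lowest located minimum, by 3.5 kcal/mol.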